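Which bonds have to be made and which have to be broken in `CO/[CH:9]=[CH:8]\[O:1][CH2:3][C:6]#[CH:5]>>CO[C@H:9]([CH:5]=[C:6]=[CH2:3])[CH:8]=[O:1]`?

C9-C5 has to be made and O1-C3 has to be broken: one new carbon-carbon bond and one lost carbon-oxygen bond.

As drawn, from left to right, this step is a propargyl Claisen-type [3,3]-sigmatropic rearrangement to an allene.

Let us read the reactant along its chain. C9 carries a methoxy group and one hydrogen, and a double bond joins it to C8. C8 carries one hydrogen and is bonded to O1, so the alkene bears an oxygen on each of its two carbons: the methoxy oxygen on C9 and O1 on C8. O1 is the ether oxygen that links C8 to C3, a methylene carbon. C3 is bonded to C6, and a triple bond joins C6 to C5, the terminal alkyne carbon with its one hydrogen.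

The reacting atoms therefore run in the order C9, C8, O1, C3, C6, C5, and the new bond joins the two ends of that chain. At the saddle point these reacting atoms form a ring of six atoms. The methoxy group stands outside the list of changing bonds.

Four further bonds change their order. C8-O1 rises to a double bond. C3-C6 rises to a double bond. C9-C8 drops to a single bond. C6-C5 drops from a triple bond to a double bond.

The product is an open-chain isomer of the reactant. What is new in it is an aldehyde group made of C8 and O1, and an allene made of C5, C6 and C3, with C3 as its methylene end. C9 now bears four different groups: the methoxy group, a hydrogen, the aldehyde carbon C8 and the allene carbon C5. It is drawn as a stereocentre.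

In this class one molecule passes through the saddle point; level, geometries and harmonic frequencies: B3LYP-D3(BJ)/def2-SVP; an ideal gas, 298.15 K, 1 atm; barriers count from the reactant at its lowest located minimum. Added here are the changes in zero-point energy and thermal enthalpy and the entropy term, which is minus the temperature times the change in entropy. This reaction's barrier: 25.2 kcal/mol in electronic energy, 24.5 kcal/mol in free energy; the correction is -0.7 kcal/mol. 177 reactions counted for the class: a median correction of -0.6 kcal/mol, four in five between -1.4 kcal/mol and +0.5 kcal/mol; here it lies inside that range. A margin of 1.1 kcal/mol around the electronic barrier less 0.6 kcal/mol took in at least four in five of these reactions: keep it for a further reaction. Here: 24.6 kcal/mol with the median correction, 24.5 kcal/mol by the calculation: 0.1 kcal/mol apart, inside the margin.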